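Let us begin with what the forecaster could see: the structures and the bonds that change. It could see no number of the calculation. We write the reaction on the board: `[c:3]1([Cl:9])c(n(S(=O)(c2c(OC)cc(C)c(c2)C(C)C)=O)cn1)Cl.c1cc[n-:5]c1>>C(C)(c1c(C)cc(OC)c(c1)S(=O)(=O)n1cn[c:3](c1Cl)-[n:5]1cccc1)C.[Cl-:9]`. The drawing shows an attack by an anion on an aromatic carbon that bears a halogen. The substrate carries a five-membered ring with two chlorines on it and a sulfonyl group on one ring nitrogen. C3 of that ring bears Cl9, and the pyrrolide has its negative charge on N5. Between the two sides C3-N5 forms and C3-Cl9 breaks.

What would we say with only this on the board? The forecaster reasoned that attack at C3 would push charge onto the neighbouring chlorine-bearing carbon and not onto the ring nitrogen. It judged that the adjacent chlorine and the sulfonyl group would stabilise that charge. The forecaster thought the pyrrolide would be a soft, delocalized anion and no strong nucleophile. It expected chloride to be a good leaving group. The forecaster inferred a value for the barrier from these points. It pictured a transition state with C3-N5 advanced but longer than a normal single bond. The forecaster expected C3-Cl9 to be stretched beyond its usual length since it thought C3 would become tetrahedral-like and chloride would begin to leave.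

Now for the calculation: barriers count from the two partners' complex, as gas-phase free energy (298 K, 1 atm, low modes after Grimme). OrbMol v2 (a neural network potential) supplied both geometries and energies. Over this step we find a barrier of 20.9 kcal/mol. The blind guess of 21.0 kcal/mol for the barrier ended up 0.1 kcal/mol too high. Next comes a -21.0 kcal/mol reaction energy, from start to end of the path, with the products together as one complex. A single arrangement and conformer of the partners was followed, and a lower one may exist.

Let us turn to the two partners and then to the bonds. The charges and the Wiberg bond orders were taken from GFN2-xTB. Looking at the partners, the pyrrolide has given up electron density at the transition state, and the substrate has taken up electron density at the saddle point.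

We take the new bond now. The computed structure shows C3-N5 at 1.94 Å at the transition state. The guess of 1.85 Å for C3-N5 ended up 0.09 Å too short. The same bond carries a bond order of 0.39 for C3-N5, and the calculation adds C3-N5 measuring 1.40 Å at the product end of the path.

That leaves the bond to chlorine on the board. The reactant has C3-Cl9 measuring 1.71 Å at the path's start. Beside that we set a bond order of 0.91 for C3-Cl9 at the saddle point and C3-Cl9 measuring 1.77 Å in the transition structure. The guess of 2.10 Å for C3-Cl9 was 0.33 Å too long. The potential approximates ωB97M-V/def2-TZVPD. To match DFT on like steps, the energy of the saddle point was lowered by three tenths of a kcal/mol.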